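`[H]/N=[C:5](/C)[O:9]C.C[CH2:6]C`

Look for four bonds, C6-C5, H6-O9, C6-H6 and C5-O9, in the reaction in front of you: `[H]/N=[C:5](/C)[O:9]C.C[CH2:6]C>>[H]/N=[C:5](/C)[CH:6](C)C.C[OH:9]`. The bonds that change in this step: a carbon-carbon bond forms, a hydrogen-oxygen bond forms, a carbon-hydrogen bond breaks and a carbon-oxygen bond breaks; the members of its class, steps that start from two molecules, drawn from a public data set and recomputed here, share this pattern. Of a structure only the changing bonds, and which of them have an atom in common, decide on membership; 10 non-hydrogen atoms is the largest member's size.

What are the two molecules? You have methyl acetimidate, `[H]/N=[C:5](/C)[O:9]C`, and propane, `C[CH2:6]C`. Start with C5 in the imidate: you see a carbon with a double bond to a nitrogen that carries one hydrogen, a methyl group, and O9, the oxygen of a methoxy group. And in propane? C6 is the central carbon, with two methyl groups and two hydrogens, and H6 is one of those two hydrogens. Where do the reacting atoms stand at the saddle point? There C5, C6, H6 and O9 form a ring of four atoms. What do you get out of the step? C6-H6 breaks and C5-O9 breaks. C6-C5 forms, which gives you `[H]/N=[C:5](/C)[CH:6](C)C`, an imine whose C5 now bears an isopropyl group in place of the methoxy group. H6-O9 forms, which gives you methanol, `C[OH:9]`, with O9 bearing the former H6 and its methyl group.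

Gas phase, electronic energies, barriers from the separated molecules; the geometries come from B3LYP-D3(BJ)/def2-SVP. 79.5 kcal/mol at B3LYP-D3(BJ)/def2-SVP, 86.4 kcal/mol at ωB97M-V/def2-TZVP: this step's barrier moves by +6.9 kcal/mol between the two. In its class, 72 steps computed alike, the same change comes to +6.3 kcal/mol in the median and to between +4.5 kcal/mol and +8.4 kcal/mol in eight of ten: this step lies inside that span. The barrier at B3LYP-D3(BJ)/def2-SVP with the class's median added came within 2.1 kcal/mol of the barrier at ωB97M-V/def2-TZVP in eight of ten or more of these steps: allow for as much on a next step of the class. If nothing is added, this step's barrier at B3LYP-D3(BJ)/def2-SVP is 6.9 kcal/mol off the one at ωB97M-V/def2-TZVP; the sum with the median, 85.8 kcal/mol, is 0.6 kcal/mol off, within the allowance. This step is one of the 72 steps counted.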